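How far along its path does the saddle point lie in this step, `COc1cccc([C@@H:6]2[CH:4]=[CH:1][CH:8]=[CH:3]2)c1>>COc1cccc([C:6]2=[CH:4][CH:1]=[CH:8][CH2:3]2)c1`, and where does that stand among the steps of its class?

Start with the bonds that have to be made and broken: H6-C3 forms and H6-C6 breaks. The step drawn here, read from left to right, is a [1,5]-sigmatropic hydrogen shift.

Now read the two structures atom by atom, beginning on the left. The reactant is a cyclopentadiene: its five ring atoms are C6, C4, C1, C8 and C3. C6 is the one saturated ring carbon. It holds H6 and an aryl group, and it is joined to C4 and to C3. The two double bonds of the ring are C4-C1 and C8-C3, and C1-C8 is the single bond between them.

Turn to the right side. The same five carbons still form a ring, and the aryl group still stands on C6. The former H6 now stands on C3, which also carries a hydrogen of its own, so C3 is the methylene carbon of the product ring. C6 now bears the aryl group and no hydrogen.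

Four ring bonds change their order in the same step. C6-C4 rises to a double bond. C1-C8 rises to a double bond. C4-C1 drops to a single bond. C8-C3 drops to a single bond. In the reactant the diene runs C4, C1, C8, C3; in the product it runs C6, C4, C1, C8.

What sits at the reacting atoms? C6, the carbon that H6 leaves, bears the aryl group, a benzene ring with a methoxy group. One carbon of that benzene ring lies between the carbon joined to C6 and the carbon holding the methoxy group, which places the two substituents meta to each other. C3, the carbon that H6 reaches, bears one hydrogen in the reactant and is bonded directly to C6. C4, the other ring neighbour of C6, bears one hydrogen, and so do C1 and C8.

The path from reactant to product carries H6 from C6 to C3, and the saddle point is the top of that path.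

Energies are electronic, at B3LYP-D3(BJ)/def2-SVP in the gas phase, counted from the minimum at the reactant end of the path; how far a bond has come means the share made of its change in Wiberg bond order between the path's two ends. 22.9 kcal/mol is the barrier, -7.5 kcal/mol the reaction energy. The saddle point has H6-C3 at 1.34 Å (bond order 0.40) and H6-C6 at 1.29 Å (bond order 0.46). On the mean the two forming and breaking bonds have come 46% of their way at the saddle point; the 508 steps of its class computed alike show a median of 49%, eight of ten between 47% and 51%: this step lies at the lower edge of that span, within a point of its end. Up to a reaction energy of -3.4 kcal/mol, their median, these steps make up the half with the lower reaction energies, with saddle points at a median of 49%; the other half at 50%: within a point of each other: in this class the two halves do not part; this step is of the half with the lower reaction energies. Its class beside two others computed alike, in the order of their median reaction energies; each gives that median and the median of how far the bonds have come at the saddle points: a 1,3-dipolar cycloaddition of an azide to an alkyne, 145 steps: -66.6 kcal/mol, 22%; a 1,3-dipolar cycloaddition of a sulfine (a thiocarbonyl oxide) to an alkene, 299 steps: -30.6 kcal/mol, 37%; this step's class, 508 steps: -3.4 kcal/mol, 49%. Eight of ten or more of the steps of this step's class keep within 2 points of its median; allow for as much on a next step of the class. At the more reliable ωB97M-V/def2-TZVP the median reaction energy for the 1,3-dipolar cycloaddition of a sulfine to an alkene would be about -27 kcal/mol in place of -30.6 kcal/mol.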